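Notes to self on a four-centre fragmentation, forecast set against calculation. What the forecaster could see: the drawn structures, the list of bonds that change, the level and the medium. What it could not see: any geometry, any energy, any bond order from the calculation itself.

The step is `C=[CH:3][CH2:7][N:5](N)[N:4]=O>>N[N:5]=[CH2:7].C=[CH:3][N:4]=O`. Reading the drawing: the reactant `C=[CH:3][CH2:7][N:5](N)[N:4]=O` has N5 in the middle, carrying an amino group, the nitroso nitrogen N4 and the allyl methylene C7. C7 is bonded to the vinyl carbon C3. On the product side there are two molecules, `[CH2:7]=[N:5]N` and `C=[CH:3][N:4]=O`. Between the two pictures C3-N4 forms. C7-C3 breaks. N5-N4 breaks. C7-N5 rises to a double bond. The reacting atoms C3, C7, N5 and N4 make a ring of four at the transition state.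

Now the forecast, retold briefly. The forecaster reasoned that an exchange of two sigma bonds inside a ring of four atoms would give poor orbital overlap, and it reasoned that this should make the barrier large. It thought the amino group on N5 would feed the developing carbon-nitrogen double bond and weaken the nitrogen-nitrogen bond, which it expected to take something off the cost. It also held that the nitroso nitrogen should be electrophilic and the vinyl carbon nucleophilic, and it thought that this would lend the exchange some polar help. Against that, the forecaster judged the vinylic carbon-carbon bond to have no special weakness. For the geometry, the forecaster pictured both breaking bonds as clearly stretched and expected the new carbon-nitrogen bond to be partly made. It assumed that the two sides would differ little in energy, so it expected a transition state central between them.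

Then the calculation, geometry before energies. At the saddle point it gives lengths of 1.89 Å for C3-N4 and 1.93 Å for C7-C3 and 2.12 Å for N5-N4 at the transition state. A note on definitions for my later self: by bond order is meant the Wiberg bond order in the IAO basis, by charge the IAO charge, at B3LYP-D3(BJ)/def2-SVP on the data set's geometries. On these terms the calculation gives a bond order of 0.53 for C3-N4 at the transition state, a bond order of 0.51 for C7-C3 and a bond order of 0.32 for N5-N4. The fourth ring bond comes with a bond order of 1.30 for C7-N5. On how far each has come: C3-N4 stands at 46% of its change in bond order, and C7-C3 stands at 50% of its change in bond order. For the nitrogen-nitrogen bond, N5-N4 stands at 73% of its change in bond order. Comparing the two bonds at N4: at the transition state, N5-N4 is further along than C3-N4. Over the set, the three forming and breaking bonds have made 57% of their change in bond order on average at the transition state. The charges on the two atoms that join are -0.14 e on C3 and 0.13 e on N4.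

Conventions for the energies: the level is B3LYP-D3/TZVP in the gas phase and the energies are given in electronic energy, unless something else is named; a barrier is counted from the reactant as the data set optimised it on its own. The energies are the RGD1 data set's own, at B3LYP-D3/TZVP; the set assigned the saddle point to this reaction with a trained classifier and reports no path followed from it at a DFT level; bond orders and charges are ours, at B3LYP-D3(BJ)/def2-SVP on the data set's geometries. For the forward direction the calculation gives a barrier of 67.4 kcal/mol in electronic energy at B3LYP-D3/TZVP in the gas phase (above the reactant as the data set optimised it on its own). Between the two sides it gives a reaction energy of 23.5 kcal/mol in electronic energy at B3LYP-D3/TZVP in the gas phase (between the molecules of the two sides, each as the data set optimised it on its own). At this level the calculation puts the separate products further above the reactant than the forecaster assumed. For the way back it gives a reverse barrier of 43.9 kcal/mol in electronic energy at B3LYP-D3/TZVP in the gas phase (above the separate products, each as the data set optimised it on its own).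

Verdicts, item by item. On the height: the blind forecast of 54.0 kcal/mol for the barrier in electronic energy at B3LYP-D3/TZVP in the gas phase (above the reactant as the data set optimised it on its own) came out 13.4 kcal/mol too low. On the new carbon-nitrogen bond: the blind forecast of 1.95 Å for C3-N4 at the transition state came out 0.06 Å too long, which counts as a hit. On the nitrogen-nitrogen bond: the forecast of 1.85 Å for N5-N4 came out 0.27 Å too short. On where the saddle point lies between the two sides: the blind forecast that the transition state would be central holds: the transition state is central.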